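`C[Si](C)(C)[O:6][C:7][CH3:3]`

Start with what stands on the reacting atoms. O6 carries a trimethylsilyl group on one side and C7 on the other. C7 has two neighbours as drawn, O6 and C3, and no hydrogen of its own. C3 is a methyl carbon, and H3 is one of its three hydrogens. C3 and C7 are joined by a single bond on the left of the drawing. The silicon and its three methyl groups stand one atom away from C7, with O6 between them. The drawing keeps O6 on C7 and on the silicon on both sides of the arrow.

Reading across: `C[Si](C)(C)[O:6][C:7][CH3:3]>>C[Si](C)(C)[O:6][CH:7]=[CH2:3]`. As drawn, from left to right, this step is a 1,2-shift of hydrogen in a singlet carbene.

On the right of the arrow the former H3 stands on C7, and C3 is left with two hydrogens as a methylene end. The drawing asks for one new bond, H3-C7, and one broken bond, H3-C3. C3-C7 rises to a double bond in the same step. The atom that moves is H3, and it moves from one carbon to the carbon next door. The two carbons are neighbours, so the hydrogen has a one-atom hop to make. A chemist holding this drawing wants two answers: how high the climb is, and where on the path its top stands.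

Two conventions come into play from here on. Unless something else is named, an energy here is an electronic energy at B3LYP-D3(BJ)/def2-SVP in the gas phase, and a barrier is counted from the minimum at the reactant end of the path. Bond orders are Wiberg bond orders in the IAO basis. Along the path the bonds change in one stage.

Take H3 with its two carbons, C3 and C7: 23% into the stretch of the path in which the bonds change, the electronic energy at B3LYP-D3(BJ)/def2-SVP in the gas phase stands at 10.8 kcal/mol above the minimum at the reactant end of the path; H3-C7 is 1.61 Å long (bond order 0.14), H3-C3 is 1.15 Å long (0.78). H3 is the atom to keep in view from here.

Where on the path does the transition state stand for H3 between C3 and C7? The transition state lies at 55% of the stretch of the path in which the bonds change. Judged by how far the bond changes have come, the transition state is central.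

How high does H3 have to be carried on its way from C3 to C7? The calculation gives a barrier of 21.9 kcal/mol in electronic energy above the minimum at the reactant end of the path at B3LYP-D3(BJ)/def2-SVP in the gas phase. Beside it stands a barrier of 22.4 kcal/mol in electronic energy above the minimum at the reactant end of the path at ωB97M-V/def2-TZVP//B3LYP-D3(BJ)/def2-SVP in the gas phase.

Then H3 once more, with C3 and C7 on either side: 96% into the stretch of the path in which the bonds change, the electronic energy at B3LYP-D3(BJ)/def2-SVP in the gas phase stands at 6.1 kcal/mol below the minimum at the reactant end of the path; H3-C7 is 1.14 Å long (bond order 0.87), H3-C3 is 1.72 Å long (0.06). At 96% of that stretch the path is not yet at its end: the energy there lies 45.5 kcal/mol above the minimum at the product end of the path. The step has a reaction energy in electronic energy between the minima at the two ends of the path at B3LYP-D3(BJ)/def2-SVP in the gas phase that comes to -51.6 kcal/mol.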